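The reactant `O=[c:7]1[nH][c:6](O)[cH:3][nH:9]1` is a five-membered ring. C7 is a carbonyl carbon that sits between two ring nitrogens, each bearing a hydrogen; one of them is N9. N9 is also bonded to C3, a ring carbon with one hydrogen, and C3 is joined to C6, the ring carbon that carries the hydroxyl group. C6 is linked through the unlabelled nitrogen to C7. In the product `[H]/[N:9]=[CH:3]/[C:6]1(O)N[C:7]1=O` the bond N9-C7 breaks and the bond C7-C6 forms. C6, the unlabelled nitrogen and C7 then make up a three-membered ring that keeps the carbonyl oxygen on C7 and the hydroxyl group on C6. Outside this small ring, N9-C3 rises to a double bond, while C6-C3 drops to a single bond. The reacting atoms N9, C3, C6 and C7 form a ring of four atoms at the saddle point.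

From the structures alone the forecaster expected a very costly step. It reasoned that cutting the carbonyl carbon loose from N9 would destroy the cyclic delocalisation of the reactant and the conjugation of the nitrogen with the carbonyl group. The forecaster argued that the small carbonyl-bearing ring of the product should cost still more energy. The forecaster concluded that the transition state should look like the product and should lie late. As to the sequence, the forecaster thought that N9-C7 would lengthen first, since that would release the nitrogen lone pair into the new imine. Only then, it reasoned, would C7 swing round and bond to C6. The path was thus expected to run in an opening stage and a closing stage over a single saddle point.

Two conventions come before the numbers: the level is B3LYP-D3(BJ)/def2-SVP in the gas phase and the energies are given in electronic energy, unless something else is named; a barrier is counted from the minimum at the reactant end of the path. Likewise, the bond orders are of Wiberg's kind, in the IAO basis.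

The place to look near the start of the bond changes is the gap between C7 and its two partners: at 25% of the stretch of the path in which the bonds change the electronic energy at B3LYP-D3(BJ)/def2-SVP in the gas phase is 64.1 kcal/mol above the minimum at the reactant end of the path, with C7-C6 at 2.25 Å (bond order 0.03), N9-C7 at 1.95 Å (0.63). What to follow from here is how high the energy goes. The top of the path corresponds to an 84.8 kcal/mol barrier in electronic energy above the minimum at the reactant end of the path at B3LYP-D3(BJ)/def2-SVP in the gas phase. A single-point energy on the same geometries yields an 86.3 kcal/mol barrier in electronic energy above the minimum at the reactant end of the path at ωB97M-V/def2-TZVP//B3LYP-D3(BJ)/def2-SVP in the gas phase. On the height, the blind forecast of 75.0 kcal/mol for the barrier in electronic energy above the minimum at the reactant end of the path at B3LYP-D3(BJ)/def2-SVP in the gas phase lies 9.8 kcal/mol under the calculated value.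

Where does this top lie within the bond changes? The transition state comes at 51% of the stretch of the path in which the bonds change. The blind forecast that the transition state would be late does not hold: judged by how far the bond changes have come, the transition state is central.

Do the two bonds at C7 change side by side? In the calculation, N9-C7 reaches half of its change at 28% of the stretch of the path in which the bonds change, whereas C7-C6 reaches half of its change at 67% of that stretch. Regarding the sequence, the blind forecast that N9-C7 would change before C7-C6 along the path holds: along the path C7-C6 lags behind N9-C7. For the shape of the path, the forecast that the path would run in two stages does not hold: the path runs in one stage.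

What remains is the three-membered ring at the product end of the stretch, where C7 stands beside C6: at 100% of the stretch of the path in which the bonds change the electronic energy at B3LYP-D3(BJ)/def2-SVP in the gas phase is 63.3 kcal/mol above the minimum at the reactant end of the path, with C7-C6 at 1.60 Å (bond order 0.78), N9-C7 at 2.70 Å (0.03).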